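`C[n:4]1[n:8][c:6](C2OCCO2)[o:1][c:9]1=O`

Notes on this one, for later. N4 carries a methyl group and C6 carries a dioxolane ring, attached through the ring carbon that lies between that ring's two oxygens: `C[n:4]1[n:8][c:6](C2OCCO2)[o:1][c:9]1=O>>C[N-:4][N+:8]#[C:6]C1OCCO1.O=[C:9]=[O:1]`. The reactant is a neutral five-membered ring, built from O1, C9, N4, N8 and C6 in that order and closed by the bond from C6 back to O1. C9 is a carbonyl carbon, with its exocyclic oxygen and the ring neighbours O1 and N4. N8 carries no group, and its neighbours are N4 and C6. One reactant gives two products, and this step is a ring fragmentation: C6-O1 breaks and N4-C9 breaks, which cuts the five-membered ring in two places and releases C9 with O1 and the carbonyl oxygen as carbon dioxide, in which C9-O1 rises to a double bond. The other product is an open chain, neutral overall with separated formal charges: C6-N8 is now a triple bond, N8 bears a formal positive charge and N4 a formal negative charge.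

Of this reaction's class 34 reactions are computed by us and summarised on a card (the numbers of one class's reactions, counted together); each is, as drawn, a loss of carbon dioxide from a 1,3,4-oxadiazol-2(3H)-one to a nitrile imine; without exception they start from a 3-methyl-1,3,4-oxadiazol-2-one with a group at position 5, a 3-ethyl-1,3,4-oxadiazol-2-one with a carbon group at position 5, a 5-methyl or 5-phenyl-1,3,4-oxadiazol-2-one with a group on nitrogen 3, or a 5-methyl-3-phenyl-1,3,4-oxadiazol-2-one with a group in the meta position. Electronic energies throughout, at ωB97M-V/def2-TZVP//B3LYP-D3(BJ)/def2-SVP in the gas phase; barriers are measured from the minimum at the reactant end of the path. The card's barriers have a median of 58.8 kcal/mol; eight of ten lie between 57.0 kcal/mol and 61.1 kcal/mol. Estimating each member by the median of all the others gives a mean absolute error of 1.6 kcal/mol, and 79% of the members come out within two kcal/mol. Left out in its turn, this reaction is given 58.8 kcal/mol. 60.6 kcal/mol is the barrier from this reaction's own calculation. This reaction's barrier falls inside the span of eight of ten of the card's barriers. By 1.8 kcal/mol the estimate is too low: a miss about as large as the card's mean error, 1.6 kcal/mol. At the saddle point, C6-O1 spans 2.30 Å to 2.52 Å over the card's middle eight tenths, is estimated at 2.47 Å and calculated at 2.48 Å; N4-C9 spans 1.65 Å to 1.76 Å over the card's middle eight tenths, is estimated at 1.67 Å and calculated at 1.65 Å.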